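How high is the barrier of the step below, how long are its two changing bonds at the transition state, and how far along does that transition state stand? The forecaster could see the structures and the bonds that change, and it knew the level, the medium and what was asked; it could see no number of the calculation. The step as drawn is `CO[C:1](=O)[CH-:8][N+:3](C)(C)[CH2:2]/[CH:4]=[CH:6]/C>>CO[C:1](=O)[C@@H:8]([C@H:6](C)[CH:4]=[CH2:2])[N:3](C)C`. The step drawn here, read from left to right, is a [2,3]-sigmatropic rearrangement of an allylic sulfonium or ammonium ylide.

The drawing shows the following. C8 carries a formal negative charge and is joined to the ester carbon C1. N3 carries a formal positive charge and two methyl groups, and it links C8 to C2. C2 opens a three-carbon chain, C2, C4 and C6, with the double bond drawn between C4 and C6 and a methyl group on C6. In the product C6-C8 forms and C2-N3 breaks, so N3 is a neutral amine nitrogen. C4-C2 rises to a double bond and C6-C4 drops to a single bond.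

The forecaster pictured one coupled event, with C8 attacking C6 as C2-N3 stretches. It reasoned that the ester group would spread the negative charge at C8 and make the ylide less nucleophilic than a bare carbanion, which should raise the barrier. The forecaster reasoned that the positive nitrogen would leave C2-N3 weak and easy to stretch. The allyl fragment should be well set up to accept the new bond at C6. The forecaster concluded that these effects would fix one definite barrier in the gas phase. It also reasoned that the passage from a zwitterion to a neutral amine with a new carbon-carbon bond would be strongly downhill. The forecaster inferred that such a step should have an early transition state. At that point the breaking C2-N3 bond should be moderately stretched, and the forming C6-C8 bond should still be long.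

Now to the calculation: here the level is ωB97M-V/def2-TZVP//B3LYP-D3(BJ)/def2-SVP in the gas phase, energies are told in electronic energy and a barrier is measured from the minimum at the reactant end of the path, save where something else is named. The optimised transition state has a single imaginary frequency of 253i cm-1, and the path runs in one stage. For the energy balance of the step, the calculation gives a reaction energy that comes to -34.6 kcal/mol in electronic energy between the minima at the two ends of the path at ωB97M-V/def2-TZVP//B3LYP-D3(BJ)/def2-SVP in the gas phase.

How high is the climb to the transition state? One set of structures, the saddle point and the minima on both sides as optimised at B3LYP-D3(BJ)/def2-SVP, gives a barrier in electronic energy above the minimum at the reactant end of the path in the gas phase of 4.9 kcal/mol at B3LYP-D3(BJ)/def2-SVP, 11.8 kcal/mol at M06-2X/def2-TZVP, 7.4 kcal/mol at PBE0-D3(BJ)/def2-SVP, 8.1 kcal/mol at PBE0-D3(BJ)/def2-TZVP and 12.4 kcal/mol at ωB97M-V/def2-TZVP. The blind forecast of 14.0 kcal/mol for the barrier in electronic energy above the minimum at the reactant end of the path at ωB97M-V/def2-TZVP//B3LYP-D3(BJ)/def2-SVP in the gas phase came out 1.6 kcal/mol too high, which counts as a hit.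

Next comes the carbon-carbon bond that forms. The calculation has C6-C8 at 1.54 Å at the product end of the path, and the optimised structure of the transition state has C6-C8 at 2.85 Å at the transition state. The forecast of 2.30 Å for C6-C8 came out 0.55 Å too short.

The bond that breaks is the other length in question. Computed values are C2-N3 at 1.56 Å at the reactant end of the path and C2-N3 at 1.95 Å at the transition state. The forecast of 2.10 Å for C2-N3 came out 0.15 Å too long, which counts as a hit.

How far along does the transition state stand? For this question, bond orders are Wiberg bond orders in the IAO basis and charges are IAO charges, at B3LYP-D3(BJ)/def2-SVP. The two bonds in question show a bond order of 0.12 for C6-C8 at the transition state and a bond order of 0.50 for C2-N3. Along the allyl chain, the same structure has a bond order of 1.26 for C4-C2 and a bond order of 1.68 for C6-C4. Beside the ester group stands a bond order of 1.24 for C8-C1.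

What do the atoms at the two reacting ends carry? The calculation assigns a charge of -0.41 e on C8 at the reactant end of the path and a charge of -0.30 e on C8 at the transition state. The nitrogen has a charge of 0.09 e on N3 at the reactant end of the path and a charge of 0.02 e on N3 at the transition state.

Which of the two bonds moves at the front of the change? C2-N3 is further along than C6-C8 at the transition state, and along the path C2-N3 changes before C6-C8. The motion across the barrier tells the same two bonds apart: of the stretching of the two forming and breaking bonds in the imaginary mode, C2-N3 makes up 95%. The other share is given by this clause: of the stretching of the two forming and breaking bonds in the imaginary mode, C6-C8 makes up 5%.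

In terms of bond order, C6-C8 has covered 11% of the way to its product bond order at the transition state. For the breaking bond, C2-N3 has covered 42% of the way to its product bond order. On average the two forming and breaking bonds stand at 27% of their change in bond order. The blind forecast that the transition state would be early holds: the saddle point is early.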